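The forecaster saw the drawn molecules and the bonds that change, and it saw no number from any calculation. The step on the page is `Clc1cccc([N:4]=[N+:7]=[N-:6])c1.C[C:5](C)=[CH:3]CC#N>>C[C:5]1(C)[N:4](c2cccc(Cl)c2)[N:7]=[N:6][C@@H:3]1CC#N`. The step drawn here, read from left to right, is a 1,3-dipolar cycloaddition of an azide to an alkene. Partner A is `[N-:6]=[N+:7]=[N:4]c1cccc(Cl)c1`, which bears N4, N6 and N7, and partner B is `C[C:5](C)=[CH:3]CC#N`, which bears C3 and C5. Start with what any chemist can read off these drawings. N4 carries the chloroaryl ring, N7 is the middle nitrogen of the azide and N6 is its terminal nitrogen. On the alkene, C5 carries two methyl groups, and C3 carries one hydrogen and the cyanomethyl chain. N4-C5 and N6-C3 are the two bonds that form. C5-C3 drops to a single bond, and so does N4-N7. The product is a five-membered ring with a double bond between N6 and N7, and the cyano group and the chloroaryl ring stay as they were.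

From there the forecaster went on to how the two molecules should meet. The forecaster mistook N6 for the nucleophilic end of the azide and N4 for the accepting end, when in an azide the substituted nitrogen is the nucleophilic end and the terminal nitrogen the accepting one. It reasoned that N6, as the supposed nucleophilic end, should attack C3 and that the two methyl groups should steady positive character at C5. It thought those methyl groups would also keep the aryl ring on N4 away from C5. The forecaster concluded that N6-C3 should be the short bond at the transition state and N4-C5 the stretched one. On the energy, the forecaster argued that the two partners would be poorly matched and that both alkene carbons would have to bend. It expected the methyl groups on C5 to add to that cost and the matching polarity of the two ends to recover some of it. The forecaster expected the transition state to lie roughly midway between the reactants and the ring.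

Now the calculation, and with it the energy scale: unless the sentence names something else, read every energy as electronic energy at M06-2X/def2-TZVP on geometries from B3LYP-D3(BJ)/def2-SVP in the gas phase and every barrier as measured from the separated molecules. How high is the climb? One set of structures, the saddle point and the minima on both sides as optimised at B3LYP-D3(BJ)/def2-SVP, gives a barrier in electronic energy above the separated molecules in the gas phase of 11.9 kcal/mol at B3LYP-D3(BJ)/def2-SVP, 16.0 kcal/mol at B3LYP-D3(BJ)/def2-TZVP, 16.0 kcal/mol at M06-2X/6-31G(d), 17.0 kcal/mol at ωB97X-D/6-311+G(d,p) and 21.4 kcal/mol at M06-2X/def2-TZVP. The blind forecast of 22.0 kcal/mol for the barrier in electronic energy above the separated molecules at M06-2X/def2-TZVP//B3LYP-D3(BJ)/def2-SVP in the gas phase proved 0.6 kcal/mol too high, which counts as a hit. A chemist choosing a reaction medium asks next what a surrounding liquid does to this. The barrier, counted from the separated molecules, rises by 1.3 kcal/mol on the way from the gas phase into a conductor-like polarizable continuum model of acetonitrile, at B3LYP-D3(BJ)/def2-SVP, in electronic energy. The barrier, counted from the separated molecules, moves by 0.1 kcal/mol on the way from the gas phase into the SMD (solvation model based on density) continuum model of toluene, at B3LYP-D3(BJ)/def2-SVP, in electronic energy: the two values count as about the same. And the step as a whole? Here the calculation arrives at a -27.0 kcal/mol reaction energy at M06-2X/def2-TZVP//B3LYP-D3(BJ)/def2-SVP in the gas phase, in electronic energy, between the separate, relaxed molecules of the two sides, and the path has a single stage.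

What does the top of the climb look like? The optimised structure has an N4-C5 distance of 2.25 Å at the transition state. The forecast of 2.40 Å for N4-C5 proved 0.15 Å too long, which counts as a hit. The second new bond comes in with an N6-C3 distance of 2.09 Å. The forecast of 2.12 Å for N6-C3 proved 0.03 Å too long, which counts as a hit. N6-C3 at the transition state, 2.09 Å, is shorter than N4-C5, 2.25 Å. For comparison, the finished ring has an N4-C5 distance of 1.50 Å at the product end of the path and an N6-C3 distance of 1.48 Å.

What does it cost to bend the two molecules into that shape? The 22.4 kcal/mol of electronic energy to distort partner A, the 8.7 kcal/mol of electronic energy to distort partner B and the electronic interaction energy of -19.2 kcal/mol between them add up to the barrier of 11.9 kcal/mol in electronic energy above the separated molecules at B3LYP-D3(BJ)/def2-SVP in the gas phase. The electronic distortion energy of partner A at B3LYP-D3(BJ)/def2-SVP in the gas phase, 22.4 kcal/mol, is larger than that of partner B, 8.7 kcal/mol.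

The last question is how far the bonds have come. For the charges and bond orders used here, the bond orders are of Wiberg's kind, in the IAO basis and the charges are IAO charges, at B3LYP-D3(BJ)/def2-SVP. Between the two molecules, partner A has taken up 0.12 e of charge at the transition state, and partner B has given up 0.12 e of charge at the transition state. The calculation has N4-C5 with a bond order of 0.26 at the transition state and N6-C3 with a bond order of 0.38. Among the bonds already present, the structure shows N4-N7 with a bond order of 1.38, C5-C3 with a bond order of 1.47 and N6-N7 with a bond order of 2.08. N4-C5 has covered 29% of the way to its product bond order, and N6-C3 has covered 39% of the way to its product bond order. The two forming bonds have made 34% of their change in bond order on average. The blind forecast that the transition state would be central does not hold: this is an early transition state.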